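`F/[CH:4]=[CH:5]/[CH:7]=[CH2:2].C[N:9]=[O:8]`

A fluorine atom sits on C4, one terminus of the open-chain diene `[CH2:2]=[CH:7]/[CH:5]=[CH:4]/F`, and its neighbour C5 bears a hydrogen atom and no other group. The opposite terminus, C2, is an unsubstituted methylene end, and the neighbouring C7 also carries a single hydrogen atom. The partner is nitrosomethane, `C[N:9]=[O:8]`, in which N9 and O8 are joined by a double bond. A methyl group sits on N9, and O8 is terminal. With labels on the reacting atoms, the two molecules read `F/[CH:4]=[CH:5]/[CH:7]=[CH2:2]` and `C[N:9]=[O:8]`. The drawn reactants therefore hold two substituents next to the reacting positions: fluorine on a diene terminus and methyl on the nitrogen.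

The methylene end of the diene joins the nitrogen of the partner, and the new bond C2-N9 forms. At the fluorine-bearing terminus, the new bond C4-O8 forms in the same step. Within the diene chain, C2-C7 drops to a single bond, C5-C4 drops to a single bond, and C7-C5 rises to a double bond. In the partner, N9-O8 drops to a single bond. At the transition state, the reacting atoms C2, C7, C5, C4, O8 and N9 form a ring of six atoms, and the approach is endo.

The product, `CN1CC=C[C@@H](F)O1`, is a six-membered ring of four carbon atoms, one nitrogen atom and one oxygen atom, with the nitrogen and oxygen as ring neighbours. With labels, it reads `C[N:9]1[CH2:2][CH:7]=[CH:5][C@@H:4](F)[O:8]1`. The fluorine atom stays on C4, whose ring neighbours are O8 and C5, and this carbon is drawn as a stereocentre. The methyl group stays on N9, whose ring neighbours are O8 and C2. C2 is now a ring methylene group between N9 and C7, while C7 and C5 each keep one hydrogen atom.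

As drawn, this reaction is a hetero-Diels-Alder reaction of a diene with a heterodienophile; a card of that class is counted over 34 such reactions that we have computed ourselves, each with a path that joins its two ends; all of them are computed here along the path that takes the endo approach, form pairings other than those of a cyclopentadiene, a furan, butadiene, a 1-substituted open-chain diene or a 2-substituted open-chain diene with an aliphatic aldehyde, and have 7 to 9 non-hydrogen atoms in all. The level is ωB97M-V/def2-TZVP//B3LYP-D3(BJ)/def2-SVP in the gas phase, the energies are electronic, and a barrier counts from the separated molecules. On the card the middle eight tenths of the barriers run from 11.8 kcal/mol to 19.4 kcal/mol, around a median of 13.6 kcal/mol. The card's test on itself: each member is left out in turn and given the median of the others; the mean absolute error is 2.8 kcal/mol, and 59% of the estimates lie within two kcal/mol. This reaction's own estimate, made without it, is 13.6 kcal/mol. The barrier from the calculation itself is 12.9 kcal/mol. Among the card's barriers this one lies inside the span that holds eight of ten. At 0.7 kcal/mol too high, the estimate's miss is smaller than the card's mean error of 2.8 kcal/mol. At the saddle point, for C2-N9 eight of ten of the card's reactions have 1.66 Å to 1.97 Å, the card estimates 1.93 Å, and the calculation gives 1.95 Å; for C4-O8 eight of ten of the card's reactions have 2.06 Å to 2.64 Å, the card estimates 2.57 Å, and the calculation gives 2.55 Å. The saddle point is early, judged by how far the bond changes have come.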